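`[CH2:3]=[N+:9]=[N-:1].CC/[CH:6]=[CH:2]/[N+](=O)[O-]>>CC[C@H:6]1[CH2:3][N:9]=[N:1][C@@H:2]1[N+](=O)[O-]`

`[CH2:3]=[N+:9]=[N-:1].CO/[CH:6]=[CH:2]/[N+](=O)[O-]>>CO[C@H:6]1[CH2:3][N:9]=[N:1][C@@H:2]1[N+](=O)[O-]`

As drawn, from left to right, either reaction is a 1,3-dipolar cycloaddition of a diazo compound to an alkene.

The ethyl member and the methoxy member start from the same diazo compound, diazomethane, and their alkenes have the same reacting core. Diazomethane is a chain of three atoms: the carbon C3 carries two hydrogens and is double-bonded to N9, the central nitrogen with the formal plus charge, and N9 is double-bonded to the end nitrogen N1 with the formal minus charge. The alkene carbons are C6 and C2, each with one hydrogen, and C2 carries the nitro group. In each member, C3-C6 forms and N1-C2 forms. C6-C2 drops to a single bond, and C3-N9 drops to a single bond.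

The one change is the group on C6: the ethyl member has an ethyl group there, attached through carbon, and the methoxy member has a methoxy group, attached through oxygen. C6 is itself a reacting atom, the one that gains the new bond to C3. Each product is a ring of five atoms, running C3, N9, N1, C2, C6 and back to C3, with a double bond between N9 and N1. The varied group stays on C6, the nitro group stays on C2, and both carbons are stereocentres as drawn.

At 1.0 kcal/mol or less a gap counts as too close to call; the energies in both media rest on the geometries optimised in the gas phase; all barriers here are electronic energies from one level, B3LYP-D3(BJ)/def2-SVP; the two barriers have one kind of zero: the separated molecules. In the gas phase the barrier is 7.1 kcal/mol for the ethyl member and 11.6 kcal/mol for the methoxy member; the ethyl member's is the lower by 4.5 kcal/mol. For the ethyl member the barrier in a conductor-like polarizable continuum model of toluene is 6.3 kcal/mol, for the methoxy member it is 11.2 kcal/mol: the two lie 4.9 kcal/mol apart, and the ethyl member has the lower barrier. Going from the gas phase to the conductor-like model of toluene, the barrier of the ethyl member moves by -0.8 kcal/mol, that of the methoxy member by -0.4 kcal/mol; taken as the methoxy member's barrier less the ethyl member's, the gap is +4.5 kcal/mol in the gas phase and +4.9 kcal/mol in the conductor-like model of toluene, a move of 0.4 kcal/mol. Among 121 counted pairs that 138 reactions of the class form, the median size of a barrier's move is 0.5 kcal/mol, that of a gap's move 0.3 kcal/mol; 0.6 kcal/mol or less holds for eight of ten gaps; the order that is called in the gas phase, in 101 pairs, stands in the conductor-like model of toluene in 100, is turned round in none and is too close to call in 1; the count holds this pair too. With a further pair of the class in view, the gap in the conductor-like model of toluene is usually found within 0.6 kcal/mol of the gap in the gas phase; against a gap's 0.3 kcal/mol, a barrier's own median move is 0.5 kcal/mol: more, but not twice as much; these numbers are on the change of medium alone, not on how true the continuum model is. Here the gap moves by 0.4 kcal/mol and so lies within the 0.6 kcal/mol that eight of ten keep; the order of the two holds, with the ethyl member the lower in the gas phase as in the conductor-like model of toluene.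

How often such an estimate holds was counted on some computed cases of the class; for further cases it may hold less often.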